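I start with the drawing: `N#C[C:1]#[CH:9].C[S:4][OH:5]>>C[S@:4]([C:1](C#N)=[CH2:9])=[O:5]`. C9 is the terminal alkyne carbon, and it carries one hydrogen. C1 is its neighbour, and it carries the cyano group. In the other molecule, S4 carries a methyl group and O5, and O5 carries H5. Partner A is `[CH:9]#[C:1]C#N`, which bears C1 and C9, and partner B is `C[S:4][OH:5]`, which bears H5, S4 and O5. As drawn, from left to right, this step is a syn addition of a sulfenic acid to an alkyne over five centres, giving the vinyl sulfoxide.

Now I list the changes. Two bonds form: C9-H5 and C1-S4. One bond breaks: O5-H5. S4-O5 rises to a double bond. In the product, C1 and C9 share a double bond, and C9 is a methylene end. So H5 moves from O5 to C9, and S4 attaches to C1, the carbon with the cyano group. All of this happens in one drawn step.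

That leaves me with open questions. How long are these three bonds at the saddle point? Which partner gives electrons? What does the bending cost? How high is the climb? I take them one at a time.

Geometry comes next. The optimised saddle point has lengths of 1.50 Å for C9-H5 and 2.39 Å for C1-S4 and 1.12 Å for O5-H5 at the transition state. I set the start beside it: an O5-H5 distance of 0.97 Å at the reactant end of the path. For the two new bonds, the end of the path has a C9-H5 distance of 1.10 Å at the product end of the path and a C1-S4 distance of 1.86 Å.

Lengths alone leave me short of a position on the path, so I turn to bonding. Charges are IAO charges and bond orders are Wiberg bond orders in the IAO basis, at B3LYP-D3(BJ)/def2-SVP. How far has each bond come? C9-H5 stands at 33% of its change in bond order at the transition state, C1-S4 stands at 44% of its change in bond order and O5-H5 stands at 35% of its change in bond order. The bond order of C9-H5 at the transition state, 0.32, and that of C1-S4, 0.35, are about the same. Beside them I put O5-H5 with a bond order of 0.56 at the transition state, S4-O5 with a bond order of 1.04 and C9-C1 with a bond order of 2.27. Where does that place the saddle point? The three forming and breaking bonds have made 37% of their change in bond order on average, and the transition state is early.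

Does the hydrogen move as one event, leaving O5 and reaching C9? Along the path O5-H5 and C9-H5 change together, and O5-H5 and C9-H5 are about equally far along at the transition state. Along the path the bonds change in one stage.

Now the electrons. Partner B has given up 0.26 e of charge at the transition state, and partner A has taken up 0.26 e of charge at the transition state. Which atoms show it? At S4 the path opens with a charge of 0.33 e on S4 at the reactant end of the path and reaches a charge of 0.65 e on S4 at the transition state. At C9 it opens with a charge of -0.12 e on C9 at the reactant end of the path and reaches a charge of -0.28 e on C9 at the transition state.

Energies are next. The setting, unless another is named: electronic energy, ωB97M-V/def2-TZVP//B3LYP-D3(BJ)/def2-SVP, the gas phase, with a barrier measured from the separated molecules. What does it cost to bend each partner into shape, and what comes back? The 18.7 kcal/mol of electronic energy to distort partner A, the 14.0 kcal/mol of electronic energy to distort partner B and the electronic interaction energy of -27.6 kcal/mol between them add up to the barrier of 5.1 kcal/mol in electronic energy above the separated molecules at B3LYP-D3(BJ)/def2-SVP in the gas phase.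

How high is the climb in the setting I named? I take a barrier that comes to 11.1 kcal/mol in electronic energy above the separated molecules at ωB97M-V/def2-TZVP//B3LYP-D3(BJ)/def2-SVP in the gas phase as the height of this step.

Where does the step end? It ends at `C=C(C#N)[S@@](C)=O`, with a reaction energy that comes to -33.4 kcal/mol in electronic energy between the separate, relaxed molecules of the two sides at ωB97M-V/def2-TZVP//B3LYP-D3(BJ)/def2-SVP in the gas phase.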